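What could the forecaster see, and what not? It saw the drawn reaction, `CO[c:7]1[cH:2][cH:8]o[cH:6]1.NC(=O)[CH:4]=[CH2:1]>>CO[C:7]1=[CH:2][C@H:8]2O[C@@H:6]1[CH2:1][C@@H:4]2C(N)=O`, the list of bonds that change, the exo shape of the approach with the amide carbonyl group s-cis to the reacting double bond beside it, and the method to be used. It saw no length, no energy and no bond order. To fix the names: partner A is `CO[c:7]1[cH:2][cH:8]o[cH:6]1`, which bears C2, C6, C7 and C8, and partner B is `[CH2:1]=[CH:4]C(N)=O`, which bears C1 and C4.

From the drawing alone the following can be read. Partner A is a five-membered ring with one oxygen atom, and its methoxy group stands on C7. C6 and C8 are the two ring carbons next to the ring oxygen. C6 is also joined to C7. In partner B the amide group stands on C4, and C1 is the methylene end. C8-C4 forms and C6-C1 forms, and a bicyclic ether with an oxygen bridge results. C2-C7 rises to a double bond. C4-C1 drops to a single bond, and so do C6-C7 and C2-C8.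

How did the forecaster go from there to numbers? The forecaster reasoned that the methoxy group pushes electron density into the ring and puts the largest filled-orbital weight on C6. It reasoned that the amide group leaves the largest empty-orbital weight on C1. The bond between these two atoms should therefore be the more developed one at the saddle point, and C8-C4 was expected to be the longer contact. For the barrier, the forecaster argued that the main cost would be the loss of the ring's special stabilisation, that the pairing of the two partners would repay only part of it, and that joining two molecules into one would add a penalty in free energy. The forecaster judged that what is lost and what is gained in bonding would be of like size, so the transition state should stand midway between the two sides.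

What has to be known first is the geometry of the saddle point. Is it a true one? The optimised structure has a single imaginary frequency of 504i cm-1, and the reacting atoms form a ring of six. How long is the contact at the amide-bearing carbon? The calculation finds a C8-C4 distance of 2.35 Å at the transition state. The forecast of 2.35 Å for C8-C4 is exactly the calculated value and counts as a hit. And the contact at the methylene end? Here the saddle point shows a C6-C1 distance of 1.99 Å. On this second length, the forecast of 2.15 Å for C6-C1 is 0.16 Å longer than the calculated value.

Lengths alone do not say how much bonding is present, and for that a definition is needed: by bond order is meant the Wiberg bond order in the IAO basis, by charge the IAO charge, at B3LYP-D3(BJ)/def2-SVP. With it, the two contacts carry a C8-C4 bond order of 0.30 at the transition state and a C6-C1 bond order of 0.51. What do these values mean against the finished bonds? C8-C4 has covered 32% of the way to its product bond order, and C6-C1 has covered 52% of the way to its product bond order. Which of the two moves in the imaginary mode? C6-C1 makes up 71% of the stretching of the two forming bonds in the imaginary mode. For the pair as a whole, on average the two forming bonds stand at 42% of their change in bond order at the transition state. As to where the saddle point stands between the two sides, the blind forecast that the transition state would be central holds: this is a central transition state.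

Does charge pass between the molecules? In the computed structure partner A has given up 0.19 e of charge at the transition state.

How high is the climb? Before any energy a convention has to be set: unless something else is named, an energy here is a free energy (harmonic, 1 M) at ωB97X-D/def2-SVP on geometries from B3LYP-D3(BJ)/def2-SVP in the gas phase, and a barrier is counted from the separated molecules. What does it cost to bend each molecule, and what comes back? The 19.7 kcal/mol of electronic energy to distort partner A, the 11.6 kcal/mol of electronic energy to distort partner B and the electronic interaction energy of -18.1 kcal/mol between them add up to the barrier of 13.2 kcal/mol in electronic energy above the separated molecules at B3LYP-D3(BJ)/def2-SVP in the gas phase. What, then, is the height that the forecaster was asked for? For it the result is a barrier of 28.1 kcal/mol in free energy (harmonic, 1 M) above the separated molecules at ωB97X-D/def2-SVP//B3LYP-D3(BJ)/def2-SVP in the gas phase. Set against this number, the blind forecast of 26.0 kcal/mol for the barrier in free energy (harmonic, 1 M) above the separated molecules at ωB97X-D/def2-SVP//B3LYP-D3(BJ)/def2-SVP in the gas phase lies 2.1 kcal/mol under the calculated value.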